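How high is the climb when two molecules close a ring, and do its two new bonds form in step? Start with the reaction as drawn: `Br[C:2]#[N+:1][O-:3].CC(C)N(C)[C:6]#[N:5]>>CC(C)N(C)[c:6]1[o:3][n:1][c:2](Br)[n:5]1`. As drawn, from left to right, this step is a 1,3-dipolar cycloaddition of a nitrile oxide to a nitrile. Partner A is `[O-:3][N+:1]#[C:2]Br`, which bears N1, C2 and O3, and partner B is `CC(C)N(C)[C:6]#[N:5]`, which bears N5 and C6.

What can you read off the drawing? Bromine stands on C2, and C6 carries a nitrogen with a methyl and an isopropyl group. Two bonds form: C2-N5 and O3-C6. No bond breaks as drawn. The atoms O3, N1, C2, N5 and C6 end up in a ring of five atoms, so the triple bonds C2-N1 and N5-C6 of the reactants become ring bonds of the product. That leaves you with some open questions. What does the saddle point look like? How far has each new bond come there? Which partner gives electrons?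

Take the geometry. The optimised saddle point has lengths of 2.04 Å for C2-N5 and 2.46 Å for O3-C6 at the transition state. To gauge progress you need bond orders, and charges are IAO charges and bond orders are Wiberg bond orders in the IAO basis, at B3LYP-D3(BJ)/def2-SVP. At this point you find a C2-N5 bond order of 0.30 at the transition state and an O3-C6 bond order of 0.15. And the two old triple bonds? They show a C2-N1 bond order of 2.09 and an N5-C6 bond order of 2.46. Now measure the way travelled: C2-N5 has covered 24% of the way to its product bond order, and O3-C6 has covered 13% of the way to its product bond order. What about the sequence? Along the path O3-C6 lags behind C2-N5. Where does the saddle point lie between the two ends? The transition state is early, and the path has a single stage.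

Which way does charge flow? Partner B has given up 0.07 e of charge at the transition state, and partner A has taken up 0.07 e of charge at the transition state.

Now you can turn to energies. Unless something else is named, an energy here is a free energy (low modes after Grimme, 1 atm) at ωB97M-V/def2-TZVP on geometries from B3LYP-D3(BJ)/def2-SVP in the gas phase, and a barrier is counted from the complex of the two partners. What does it cost to bend each partner into shape? In the calculation, the electronic distortion energy of partner B at B3LYP-D3(BJ)/def2-SVP in the gas phase, 3.4 kcal/mol, is smaller than that of partner A, 16.4 kcal/mol. So how high is the climb? The calculation gives an 18.2 kcal/mol barrier in free energy (low modes after Grimme, 1 atm) above the complex of the two partners at ωB97M-V/def2-TZVP//B3LYP-D3(BJ)/def2-SVP in the gas phase. And where does the step end? The computed path closes with a reaction energy in free energy (low modes after Grimme, 1 atm) between the minima at the two ends of the path at ωB97M-V/def2-TZVP//B3LYP-D3(BJ)/def2-SVP in the gas phase that comes to -61.4 kcal/mol.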